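Which bonds have to be made and broken, and between which labelled atoms, in `C[SiH:7](C)[C:4](c1ccccc1)=[O:9]>>C[SiH:7](C)[O:9][C:4]c1ccccc1`?

As drawn, from left to right, this step is a 1,2-shift of silicon from carbon to oxygen in an acylsilane.

Si7-O9 forms and Si7-C4 breaks. C4-O9, drawn double on the left, drops to a single bond on the right.

What is the molecule on the left? In the acylsilane `C[SiH:7](C)[C:4](=[O:9])c1ccccc1`, C4 is the carbonyl carbon, and it carries O9, Si7 and a phenyl ring with no further substituent. Si7 carries two methyl groups and one hydrogen, and its fourth bond runs to C4. O9 has C4 as its one partner.

What is the molecule on the right? In `C[SiH:7](C)[O:9][C:4]c1ccccc1`, the fourth bond of Si7 runs to O9, and O9 is a bridging oxygen between Si7 and C4. C4 has two bonds, one to O9 and one to the phenyl ring. It carries no hydrogen and no formal charge, and is drawn as a carbene carbon.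

Every barrier here is an electronic energy at B3LYP-D3(BJ)/def2-SVP; the geometries are those optimised in the gas phase, and a solvent model enters by single-point energies on them; a barrier is counted from the reactant at its lowest located minimum. In the gas phase this step's barrier is 36.0 kcal/mol; in a conductor-like polarizable continuum model of toluene it is 36.6 kcal/mol, a shift of +0.6 kcal/mol with the change of medium. Among the steps counted for the class, 105 in all, this change of medium moves the barrier by +0.5 kcal/mol in the median; +0.1 kcal/mol to +0.9 kcal/mol covers eight of ten steps; this step is one of the counted; it lies within that span. Should a further step of the class come up, to get the barrier in the conductor-like model of toluene, add 0.5 kcal/mol to the one in the gas phase, the margin being 0.4 kcal/mol, the span's greatest distance from the median; what the margin covers is the shift's spread among the counted steps, not a model's error; more than half of the median shift is margin here (0.4 kcal/mol of 0.5 kcal/mol): the direction carries to a further step, the size much less so. On the present step 36.0 kcal/mol plus 0.5 kcal/mol comes out at 36.5 kcal/mol; computed in the conductor-like model of toluene, the barrier is 36.6 kcal/mol; the gap, 0.1 kcal/mol, lies inside the margin; the barrier in the gas phase, left as it is, lies 0.6 kcal/mol from the value computed in the conductor-like model of toluene. B3LYP-D3(BJ)/def2-SVP puts this step's gas-phase barrier too high: on the same geometries ωB97M-V/def2-TZVP gives 29.0 kcal/mol.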